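I read the drawing before anything else. The reactant is `[H]/N=[CH:4]\[NH:5][N:2]=[C:6](N)N`. C4 is a methine carbon: one hydrogen, a double bond to an imine nitrogen that bears a hydrogen, and a single bond to N5. N5 bears one hydrogen and is bonded to N2. N2 is doubly bonded to C6. C6 bears two amino groups.

Now the product, `[H]/N=[CH:4]\[N:2]1[C:6](N)(N)[NH:5]1`. N2, C6 and N5 sit in a ring of three atoms. The iminomethyl group now hangs on N2. N5 keeps its hydrogen. C6 keeps both amino groups.

I list what has to happen. N5-C6 forms. C4-N2 forms. N5-C4 breaks. C6-N2 drops to a single bond. The four atoms C4, N5, N2 and C6 carry all of it, and they make a ring of four atoms at the transition state.

What would one expect from the drawings alone? The forecaster reasoned that the product gives up delocalization for a saturated small ring. It reasoned that the step should therefore run strongly upward in energy, so the transition state should be late. The forecaster thought that the carbon shift between neighbouring nitrogens would come first, with N5-C4 stretching as C4 leans toward N2. It reasoned that N5 would have a free lone pair for C6 only once C4 had moved over. The ring closure was therefore expected as a second phase behind one saddle point, so the path would run in two stages. The forecaster pictured two demanding processes stacked in a single step and expected a high barrier.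

Now I walk the path. I fix my conventions: the level is B3LYP-D3(BJ)/def2-SVP in the gas phase and the energies are given in electronic energy, unless something else is named; a barrier is counted from the minimum at the reactant end of the path. One definition too: by bond order is meant the Wiberg bond order in the IAO basis.

I stop at a point in the opening part of the stretch and look at the three bonds to N5 and C4. There, at 25% of the stretch of the path in which the bonds change the electronic energy at B3LYP-D3(BJ)/def2-SVP in the gas phase is 61.9 kcal/mol above the minimum at the reactant end of the path, with N5-C6 at 1.83 Å (bond order 0.32), C4-N2 at 2.27 Å (0.07), N5-C4 at 1.41 Å (1.02).

What do I look at next? The two bonds at C4, the old one to N5 and the new one to N2, and the closing bond of the small ring. I move on toward the product end, where at 76% of that stretch the energy is 82.9 kcal/mol, with N5-C6 at 1.48 Å (bond order 0.83), C4-N2 at 1.64 Å (0.68), N5-C4 at 1.65 Å (0.54).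

Where is each bond at its midpoint? For the ring closure, N5-C6 is half changed at 35% of the stretch of the path in which the bonds change. For the old bond at C4, N5-C4 is half changed at 75% of that stretch. On the sequence: the blind forecast that N5-C4 would change before N5-C6 along the path does not hold: along the path N5-C6 changes before N5-C4.

How many stages does the path have? The forecast that the path would run in two stages does not hold: the path has a single stage.

Where does the top lie? In the calculation the transition state comes at 69% of the stretch of the path in which the bonds change. At that point N5-C6 is further along than N5-C4 at the transition state. As for the position of the saddle point, the blind forecast that the transition state would be late does not hold: judged by how far the bond changes have come, the transition state is central.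

How high is the top? The path's own summit stands as an 84.8 kcal/mol barrier in electronic energy above the minimum at the reactant end of the path at B3LYP-D3(BJ)/def2-SVP in the gas phase. The single-point refinement on the same geometries yields a 79.0 kcal/mol barrier in electronic energy above the minimum at the reactant end of the path at ωB97M-V/def2-TZVP//B3LYP-D3(BJ)/def2-SVP in the gas phase. Concerning the height, the blind forecast of 55.0 kcal/mol for the barrier in electronic energy above the minimum at the reactant end of the path at B3LYP-D3(BJ)/def2-SVP in the gas phase was 29.8 kcal/mol too low.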